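Two bonds have to be made in `O=[C:3]=[C:8](Cl)Cl.C[C:7]#[C:1]C1CCCC1>>C[C:7]1=[C:1](C2CCCC2)[C:8](Cl)(Cl)[C:3]1=O`: C8-C1 and C3-C7. No bond is drawn as broken outright, yet C8-C3 drops to a single bond, and C7-C1, a triple bond in the alkyne, stands as a double bond in the product. C3 carries the oxygen and C8 both chlorine atoms; on the other partner, C7 bears a methyl group and C1 a cyclopentyl ring. The product holds a four-membered ring.

As drawn, from left to right, this step is a [2+2] cycloaddition of a ketene with an alkyne to a cyclobutenone.

How high is the barrier of this step? The question stays incomplete until two others are settled: which kind of energy is quoted, and from which starting point is it counted? The saddle point remains one and the same throughout this discussion; what varies is the way its height is stated.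

For the reference figure, the level is ωB97M-V/def2-TZVP//B3LYP-D3(BJ)/def2-SVP in the gas phase, the energies are given in electronic energy and a barrier is counted from the separated molecules, unless something else is named. On that convention the step has a 9.3 kcal/mol barrier at ωB97M-V/def2-TZVP//B3LYP-D3(BJ)/def2-SVP in the gas phase, in electronic energy, above the separated molecules.

The kinds of energy can now be taken one at a time. Zero-point energy comes in next, giving a 10.3 kcal/mol barrier at ωB97M-V/def2-TZVP//B3LYP-D3(BJ)/def2-SVP in the gas phase, in electronic energy with zero-point energy, above the separated molecules. Enthalpy is the following kind, and here the step shows a 9.5 kcal/mol barrier at ωB97M-V/def2-TZVP//B3LYP-D3(BJ)/def2-SVP in the gas phase, in enthalpy, above the separated molecules. Passing to free energy, the calculation arrives at a 25.2 kcal/mol barrier at ωB97M-V/def2-TZVP//B3LYP-D3(BJ)/def2-SVP in the gas phase, in free energy (harmonic, 1 atm), above the separated molecules. The barrier, counted from the separated molecules, rises by 15.9 kcal/mol when free energy (harmonic, 1 atm) takes the place of electronic energy at B3LYP-D3(BJ)/def2-SVP in the gas phase. The low modes are the next point of choice, with a 25.0 kcal/mol barrier at ωB97M-V/def2-TZVP//B3LYP-D3(BJ)/def2-SVP in the gas phase, in free energy (low modes after Grimme, 1 atm), above the separated molecules as the outcome.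

The standard state fixes the reference to which each species is referred, and for a dissolved species that reference is a set concentration rather than a set gas pressure. Moved to such a reference, the free energy comes out as a 23.3 kcal/mol barrier at ωB97M-V/def2-TZVP//B3LYP-D3(BJ)/def2-SVP in the gas phase, in free energy (harmonic, 1 M), above the separated molecules, and with the treatment of the low modes as a 23.1 kcal/mol barrier at ωB97M-V/def2-TZVP//B3LYP-D3(BJ)/def2-SVP in the gas phase, in free energy (low modes after Grimme, 1 M), above the separated molecules.

The starting point is the remaining choice. Taking the other zero, the step has a 14.6 kcal/mol barrier at ωB97M-V/def2-TZVP//B3LYP-D3(BJ)/def2-SVP in the gas phase, in electronic energy, above the complex of the two partners. The same zero serves for a 17.7 kcal/mol barrier at ωB97M-V/def2-TZVP//B3LYP-D3(BJ)/def2-SVP in the gas phase, in free energy (harmonic, 1 atm), above the complex of the two partners. With the treatment of the low modes, the step shows a 16.4 kcal/mol barrier at ωB97M-V/def2-TZVP//B3LYP-D3(BJ)/def2-SVP in the gas phase, in free energy (low modes after Grimme, 1 atm), above the complex of the two partners.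

How far apart do the two zeros lie? Counted from the complex of the two partners the barrier in electronic energy at B3LYP-D3(BJ)/def2-SVP in the gas phase is 8.9 kcal/mol higher than counted from the separated molecules. One caution: in a basis of this size each partner borrows the other's basis functions once the two are close, which lowers the complex and the transition state by a few kcal/mol against the separated molecules (basis-set superposition).

What remains is where the step leads. The step has a -53.2 kcal/mol reaction energy at B3LYP-D3(BJ)/def2-SVP in the gas phase, in electronic energy, between the minima at the two ends of the path. The path shows a -53.2 kcal/mol reaction energy at ωB97M-V/def2-TZVP//B3LYP-D3(BJ)/def2-SVP in the gas phase, in electronic energy, between the minima at the two ends of the path.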